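At the reactant end of the path, before any bond has started to change, there is one molecule, a cyclic ketone. The reaction as drawn is `C[C@H:8]1[C:2](=[O:7])[CH2:5][CH:4]=[C:3]1c1ccccc1F>>C/[CH:8]=[C:3](\c1ccccc1F)[CH:4]=[CH2:5].[C-:2]#[O+:7]`. The step drawn here, read from left to right, is a cheletropic loss of carbon monoxide from a cyclic ketone to a diene.

The reactant, `C[C@H:8]1[C:2](=[O:7])[CH2:5][CH:4]=[C:3]1c1ccccc1F`, holds a five-membered carbon ring made of C8, C2, C5, C4 and C3. C2 is the ketone carbon, doubly bonded to O7, and its two neighbours in the ring are C8 and C5. C5 is a methylene carbon, joined to C2 on one side and to C4 on the other. C4 bears one hydrogen and is doubly bonded to C3. C3 bears no hydrogen; it carries a fluorophenyl group, with the fluorine on the ring carbon next to the point of attachment, and it is singly bonded to C8. C8 is the one stereocentre of the molecule and bears a methyl group and a hydrogen. The two carbons joined to the ketone carbon thus differ as drawn: C8 bears the methyl group and lies next to the aryl-bearing C3, while C5 bears two hydrogens and lies next to C4.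

Comparing the two sides of the arrow gives the changes. C8-C2 breaks and C5-C2 breaks, so C2 leaves the ring and takes O7 with it. These are the two bonds that break, and no new connection between atoms appears. The departing fragment is carbon monoxide, `[C-:2]#[O+:7]`, with C2 and O7 triply bonded as drawn. The four carbons left behind form an open chain, `C/[CH:8]=[C:3](\c1ccccc1F)[CH:4]=[CH2:5]`. In this chain C8-C3 rises to a double bond, C3-C4 drops to a single bond, and C4-C5 rises to a double bond. C5 is now a terminal methylene end of the diene. C8 is the other end and keeps its methyl group and its hydrogen, and it is no longer a stereocentre. C3 keeps the fluorophenyl group and C4 keeps its hydrogen. As drawn, the methyl group and the fluorophenyl group stand cis across C8-C3.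

Counted from the minimum at the reactant end of the path, the energies are electronic, at B3LYP-D3(BJ)/def2-SVP in the gas phase; how far a bond has come is measured by the share made of its change in Wiberg bond order from end to end of the path. The step has a barrier of 52.9 kcal/mol and a reaction energy of +29.6 kcal/mol. The saddle point has C8-C2 at 2.10 Å (bond order 0.41) and C5-C2 at 2.14 Å (bond order 0.39). The 333 steps of its class, computed alike, have a median of 58% for how far the two breaking bonds have come at the saddle point, and eight of ten lie between 56% and 60%; here it is 58% on the mean: this step lies inside that span. Up to a reaction energy of +28.4 kcal/mol, their median, these steps make up the less uphill half, with saddle points at a median of 57%; the other half at 58%: within a point of each other: in this class the two halves do not part; this step is of the more uphill half. Three classes computed alike, in the order of their median reaction energies, each with that median and with the median of how far the bonds have come at its saddle points: a 1,3-dipolar cycloaddition of an azide to an alkyne, 145 steps: -66.6 kcal/mol, 22%; a hetero-Diels-Alder reaction of a diene with a heterodienophile, 614 steps: -15.4 kcal/mol, 43%; this step's class, 333 steps: +28.4 kcal/mol, 58%. In this step's class the bonds have come within 2 points of the class's median in eight of ten or more of the steps: so much to allow for on a next step of the class.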